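I start with what the forecaster could see. It saw the drawn structures, the list of bonds that change, the level and the medium. It saw no energy, no length, no bond order. So I set myself in the same place and look at the molecule.

The reactant is `CC[C@@H](C)COC=O`. With labels it reads `CC[C@@H:5](C)[CH2:2][O:7][CH:8]=[O:9]`. C5 carries a methyl group, an ethyl group, the hydrogen H5 and the methylene carbon C2. C2 is bonded to O7, the ester oxygen of the formate group. O7 is bonded to C8, and C8 bears the carbonyl oxygen O9. The products are `C=C(C)CC` and `O=CO`.

I go through the bonds. H5-C5 breaks. C2-O7 breaks. H5-O9 forms. C5-C2 rises to a double bond. Inside the formate group the two carbon-oxygen bonds swap their roles as drawn. I count the atoms involved: H5, C5, C2, O7, C8, O9. That makes a ring of six atoms at the transition state.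

Now the forecast. The forecaster reasoned that a cyclic elimination of this kind would need strong thermal activation, because it thought that two strong bonds are given up while one bond to hydrogen and one pi bond come back. The forecaster argued that H5 is a tertiary hydrogen and that the two alkyl groups on C5 should stabilise positive character developing there, but it mistook the site: in an elimination of this kind positive character develops at C2, the carbon that loses the oxygen. It reasoned that the alkene would be relatively stable as well. The forecaster concluded that both effects should put the barrier somewhat below what it took as typical for simple esters. The forecaster pictured C2-O7 as quite stretched at the saddle point, with the hydrogen transfer expected to trail somewhat. The forecaster judged the hydrogen to be roughly midway in its transfer, so it guessed a central transition state.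

I turn to the calculation, geometry before energy. I ask about the hydrogen's old bond. The optimised path has H5-C5 at 1.10 Å at the reactant end of the path, and then H5-C5 at 1.28 Å at the transition state. The forecast of 1.35 Å for H5-C5 was 0.07 Å too long, which counts as a hit. Next I take the bond to the leaving oxygen. It begins with C2-O7 at 1.44 Å at the reactant end of the path and reaches C2-O7 at 2.04 Å at the transition state. For this length, the forecast of 2.02 Å for C2-O7 was 0.02 Å too short, which counts as a hit. The new bond to O9 completes the ring: the saddle point shows H5-O9 at 1.36 Å. The four atoms of the elimination show an angle H5-C5-C2-O7 of -7° at the transition state.

How far has each bond come? I need a convention here: charges are IAO charges and bond orders are Wiberg bond orders in the IAO basis, at B3LYP-D3(BJ)/def2-SVP. Then I take the bonds one by one. H5-C5 has covered 50% of the way to its product bond order at the transition state. C2-O7 has covered 61% of the way to its product bond order. H5-O9 has covered 42% of the way to its product bond order. The formate group shows a bond order of 1.49 for O7-C8 and a bond order of 1.45 for C8-O9. Over the set, on average the three forming and breaking bonds stand at 51% of their change in bond order. As to the course of the path, along the path the bonds change in one stage. On the place of the saddle point along the way: the blind forecast that the transition state would be central holds: the transition state is central.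

The energy remains. A word on conventions: what follows is electronic energy at ωB97M-V/def2-TZVP on geometries from B3LYP-D3(BJ)/def2-SVP in the gas phase wherever nothing else is named, with each barrier counted from the reactant at its lowest located minimum. I look at the two ends of the step, where the computed result is a reaction energy in electronic energy between the separate, relaxed molecules of the two sides at ωB97M-V/def2-TZVP//B3LYP-D3(BJ)/def2-SVP in the gas phase that comes to 15.2 kcal/mol. Then the climb itself, for which the calculation finds a 54.3 kcal/mol barrier in electronic energy above the reactant at its lowest located minimum at ωB97M-V/def2-TZVP//B3LYP-D3(BJ)/def2-SVP in the gas phase. The blind forecast of 42.0 kcal/mol for the barrier in electronic energy above the reactant at its lowest located minimum at ωB97M-V/def2-TZVP//B3LYP-D3(BJ)/def2-SVP in the gas phase was 12.3 kcal/mol too low.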